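I have one bond forming and one bond breaking in this step: `[Pd+:3]([c:2]1c(C#N)cc(cn1)N1C[C@H]2CNC[C@H]21)(<-[OH:1][B-:5]1(OCCO1)[c:4]1ccc(cc1)F)<-[P:6](c1ccccc1-c1ccccc1)(C(C)(C)C)C(C)(C)C>>[Pd:3]([c:4]1ccc(cc1)F)([c:2]1ncc(N2[C@H]3[C@@H](C2)CNC3)cc1C#N)(<-[P:6](C(C)(C)C)(C(C)(C)C)c1ccccc1-c1ccccc1)<-[OH:1][B:5]1OCCO1`. C4 leaves B5 for Pd3. The step is a transmetalation from a bound boronate. I read Pd3 first. It carries C2 of the pyridine ring with its cyano group, the phosphorus P6 and the hydroxyl oxygen O1. P6 belongs to biphenylyl di-tert-butylphosphine. Boron B5 holds O1, the oxygens of its ring and C4 of the fluorophenyl group. The drawing leaves it out, but C4 bridges B5 and Pd3 from the start. A neural network potential, OrbMol v2, supplied both geometries and energies.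

The forecaster saw C4 already leaning on Pd3, so the ring through Pd3, O1, B5 and C4 looked preorganized, and little reorganization seemed to remain. The electron-poor pyridyl made palladium more electrophilic and the electron-rich fluoroaryl migrated readily, which argued for a low barrier, while ring strain and the tert-butyl bulk kept it from vanishing. The free site lay opposite P6, so the forecaster placed C4 cis to C2, with the two aryl groups adjacent. The drive came from neutralizing the internal charge separation, which paid especially well in the gas phase, from boron relaxing from crowded tetrahedral to planar under donation from its oxygens, and from a strong bond between palladium and aryl. Against that, O1 ended as a weak donor, a neutral hydroxyborane held poorly opposite the strongly donating C2. At the saddle point the forecaster pictured C4 bridging both centres, with the forming bond still longer than its final value and the breaking bond only partly stretched. That pointed to a fairly early saddle point for an exothermic step.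

Now the calculation. This is one step of the cycle, from a complex taken as formed. I take the geometry first. Pd3-C4 moves from 2.35 Å through 2.15 Å at the saddle point to 2.03 Å. The forecast of 2.20 Å for the forming bond at the saddle point was 0.05 Å too long. At the start C4-B5 is 1.64 Å, at the saddle point 1.96 Å. For the breaking bond at the saddle point the guess was 1.85 Å, 0.11 Å too short. At the saddle point the four atoms on Pd3 pair off, C4 across from P6 and O1 across from C2. The total of the angles between the oxygens at B5 goes from 325° at the start to 341° at the saddle point and to 360° at the end. Pd3-C2 is 1.98 Å at all three points. Pd3-O1 is 2.12 Å at the start and 2.15 Å at the saddle point. The angle C2-Pd3-O1 moves from 164° through 162° at the saddle point to 164°. At the start Pd3-P6 is 2.32 Å, at the saddle point 2.39 Å, at the end 2.48 Å. The potential was trained to reproduce ωB97M-V/def2-TZVPD. Now I turn to the energies. Numbers mean electronic energy, gas phase, with barriers from the first minimum, where nothing else is named. I find a climb of 8.8 kcal/mol in electronic energy to the saddle point. Only one starting conformer was followed. The forecast of 9.0 kcal/mol for the barrier in electronic energy was 0.2 kcal/mol too high. I also get 7.8 kcal/mol as the free energy of activation at 298 K (low modes after Grimme). I read off a return barrier of 15.6 kcal/mol in electronic energy. Counted from the start, the final form is 6.8 kcal/mol lower in electronic energy. In free energy at 298 K the end lies at -8.2 kcal/mol against the start. For end minus start in electronic energy the guess was -14.0 kcal/mol, 7.2 kcal/mol too low.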